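`C[N:8]=[N+:4]=[N-:3].NC(=O)[CH:2]=[CH2:5]`

A methyl group sits on N8, one end of the three-nitrogen chain in `C[N:8]=[N+:4]=[N-:3]`. The other end of that chain, N3, carries no substituent and bears the formal negative charge, while the central N4 bears the formal positive charge. In `NC(=O)[CH:2]=[CH2:5]` a primary amide group sits on C2, the inner carbon of the alkene, with its carbonyl carbon bonded directly to C2. C2 also holds one hydrogen. C5, the outer carbon, holds two hydrogens and is a plain methylene end. The whole change as drawn is `C[N:8]=[N+:4]=[N-:3].NC(=O)[CH:2]=[CH2:5]>>C[N:8]1[N:4]=[N:3][CH2:5][C@@H:2]1C(N)=O`. The step drawn here, read from left to right, is a 1,3-dipolar cycloaddition of an azide to an alkene.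

Read the labels across the arrow and two bonds form. N8, the nitrogen with the methyl group, bonds to C2, the carbon with the amide group: N8-C2 is the new bond at that end. N3, the bare nitrogen, bonds to C5, the methylene end: N3-C5 is the new bond at the other end. Two of the drawn double bonds give way in the same step. N8-N4 drops to a single bond, and C2-C5 drops to a single bond. N4-N3 is drawn as a double bond on both sides of the arrow. The methyl group and the amide group stay as they are, each on its original atom. The product `C[N:8]1[N:4]=[N:3][CH2:5][C@@H:2]1C(N)=O` is a neutral five-membered ring of three nitrogens and two carbons. In it C5 is a ring methylene, and C2 is a stereocentre, drawn with a defined configuration, that bears one hydrogen and the amide group.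

Both barriers are electronic energies in the gas phase, counted from the separated molecules, on geometries from B3LYP-D3(BJ)/def2-SVP. Between B3LYP-D3(BJ)/def2-SVP and B3LYP-D3(BJ)/def2-TZVP this step's barrier moves by +3.9 kcal/mol: from 11.3 kcal/mol to 15.2 kcal/mol. That move has a median of +4.2 kcal/mol in its class (443 steps computed alike) and runs from +3.4 kcal/mol to +5.3 kcal/mol in eight of ten: this step lies inside that span. In eight of ten or more of these steps the class's median, added to the barrier at B3LYP-D3(BJ)/def2-SVP, gave the barrier at B3LYP-D3(BJ)/def2-TZVP to within 1.1 kcal/mol: on a next step of the class computed alike allow for that much. For this step too the sum came within the allowance: 15.5 kcal/mol, 0.3 kcal/mol from its barrier at B3LYP-D3(BJ)/def2-TZVP.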